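`CCOC(=O)[C:4]1=[CH:1][C:6](=O)[C@@H:2]1[Si](C)(C)C`

I start with the drawing. The reactant is built on a four-membered ring. That ring holds one carbonyl group and one carbon-carbon double bond. C2 is the saturated ring carbon. It carries the trimethylsilyl group and one hydrogen, and it is a stereocentre. C4 carries the ethyl ester group and is joined to C2. C1 carries one hydrogen and stands between C4 and C6. C4 and C1 share the ring double bond. C6 is the carbonyl carbon, bonded to C1 and C2 in the ring. The silyl group therefore stands on a ring neighbour of C6, and the ester group stands on the ring atom next to C2.

The step as drawn: `CCOC(=O)[C:4]1=[CH:1][C:6](=O)[C@@H:2]1[Si](C)(C)C>>CCOC(=O)/[C:4]([CH:1]=[C:6]=O)=[CH:2]/[Si](C)(C)C`.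

As drawn, from left to right, this step is an electrocyclic ring opening of a cyclobutenone to a vinylketene.

I compare the two sides. C6-C2 breaks. It is the one bond that breaks, and the drawing joins no two atoms that were apart. C6-C1 rises to a double bond, so C6 carries two double bonds, one to oxygen and one to C1. C4-C2 rises to a double bond, and that double bond carries the silyl group on C2 and the ester group on C4. C1-C4 drops to a single bond. The ring is gone on the right: an open chain runs from C2 through C4 and C1 to C6.

Numbers come next, and they need their terms. What follows is electronic energy at B3LYP-D3(BJ)/def2-SVP in the gas phase wherever nothing else is named, with each barrier counted from the minimum at the reactant end of the path. Charges are IAO charges and bond orders are Wiberg bond orders in the IAO basis.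

Now I follow the path. Along the path the bonds change in one stage. I watch C6-C2, the bond that breaks. In the calculation, at 27% of the stretch of the path in which the bonds change the electronic energy at B3LYP-D3(BJ)/def2-SVP in the gas phase is 16.8 kcal/mol above the minimum at the reactant end of the path, with C6-C2 at 1.87 Å (bond order 0.71).

At what place on the path has C6-C2 made half of its change? C6-C2 reaches half of its change at 49% of the stretch of the path in which the bonds change.

Where does the transition state lie? The transition state lies at 54% of that stretch.

How far has the bond change come at that saddle point? Judged by how far the bond change has come at the transition state, 57% (under 40% early, over 60% late), the transition state is central; the per cent of the stretch says where it lies on the way, which is another measure.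

How high does the saddle point stand? The calculation gives a 22.7 kcal/mol barrier in electronic energy above the minimum at the reactant end of the path at B3LYP-D3(BJ)/def2-SVP in the gas phase, and right beside it stands a 24.7 kcal/mol barrier in electronic energy above the minimum at the reactant end of the path at ωB97M-V/def2-TZVP//B3LYP-D3(BJ)/def2-SVP in the gas phase.

Beyond the saddle point I look at C6-C2 once more. In the computed path, at 74% of the stretch of the path in which the bonds change the electronic energy at B3LYP-D3(BJ)/def2-SVP in the gas phase is 19.5 kcal/mol above the minimum at the reactant end of the path, with C6-C2 at 2.30 Å (bond order 0.23). At 74% of that stretch the path is not yet at its end: the energy there lies 22.3 kcal/mol above the minimum at the product end of the path. The step has a reaction energy in electronic energy between the minima at the two ends of the path at B3LYP-D3(BJ)/def2-SVP in the gas phase that comes to -2.8 kcal/mol.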